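Put two molecules on the board with me. `C[C:2](=[CH2:14])[CH:12](N)[C:4](N)=[CH2:6]` is the starting structure of the first reaction. `N[CH2:5][C@H:1](N)[CH2:8][CH:7]=O` is the starting structure of the second reaction.

Take the molecule of the first reaction. Its carbon backbone runs from C14 through C2 and C12 to C4 and on to C6, with one methyl group as a branch on C2, which gives six carbon atoms in all. C14 is a methylene carbon, and it stands in a double bond to C2. C6 is a methylene carbon too, in a double bond to C4, and H6 is one of its two hydrogens. C4 carries an amino group directly on the double bond. Between these two alkene units sits C12, a saturated carbon with one hydrogen and an amino group of its own. You have two carbon-carbon double bonds held apart by one saturated carbon, and two amino groups on neighbouring carbons, C12 and C4. Nothing in this molecule is a ring, and it holds only carbon, nitrogen and hydrogen.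

Now the molecule of the second reaction. Its chain has four carbon atoms, in the order C5, C1, C8, C7. C7 is the carbon of an aldehyde group, with its oxygen and its one hydrogen. C8 is a methylene carbon that joins the aldehyde group to C1. C1 is a stereocentre, drawn with its configuration, and it bears one hydrogen and an amino group. C5 is a methylene carbon at the end of the chain, and it bears the other amino group. Every bond along the chain is single; the one double bond in the whole molecule is the carbon-oxygen bond of the aldehyde. This molecule is an open chain as well, and it has an oxygen atom, which the other molecule lacks.

Where does each of them go? The first reaction in full is `C[C:2](=[CH2:14])[CH:12](N)[C:4](N)=[CH2:6]>>C[C:2]([CH3:14])=[CH:12]N.N[C:4]#[CH:6]`. Read it atom by atom. H6 leaves C6 and lands on C14: C14-H6 forms and H6-C6 breaks. In the same step C12-C4 breaks, and this is the bond that splits the molecule into two fragments. The double bonds shift with them: C14-C2 drops to a single bond, C2-C12 rises to a double bond, and C4-C6 rises to a triple bond. Trace the path of the reacting atoms and you walk round H6, C6, C4, C12, C2, C14 and back to H6: at the transition state they form a ring of six atoms. On one side C14 has become a methyl group, C2 now carries two methyl groups, and C2 stands in a double bond to C12, which keeps its hydrogen and its amino group. On the other side stand C4 and C6 in a triple bond, with the amino group on C4 and a single hydrogen on C6. New at the end are that triple bond, the double bond at C12 and the extra methyl group; gone are the saturated carbon and both methylene ends.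

Now the second reaction in full: `N[CH2:5][C@H:1](N)[CH2:8][CH:7]=O>>N[CH:1]=[CH2:8].N[CH2:5][CH:7]=O`. Here every hydrogen stays on the atom that holds it at the start. C1-C5 breaks and C8-C7 breaks, and C5-C7 forms. C1-C8 rises to a double bond. Look at what the aldehyde carbon does: C7 starts on C8 and ends on C5, and its oxygen and hydrogen stay with it. C5 and its amino group leave C1 and end up on C7. The reacting atoms are C1, C5, C7 and C8, and at the transition state they form a ring of four atoms. One fragment is C1 and C8 in a double bond, with the amino group on C1; the stereocentre of the start has become an alkene carbon. The other fragment is C5 joined directly to C7, an aldehyde group whose neighbour is a methylene carbon with an amino group. New at the end are the carbon-carbon double bond at C1 and the link between C5 and C7.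

Set the two side by side. In each, one bond forms and two bonds break. In each, both amino groups come through on the atoms that carried them, and one fragment ends as an alkene with an amino group on a double-bonded carbon. They part in the rest of the drawing: the reacting atoms close a ring of six atoms in the first reaction and of four in the second, the first reaction begins with two carbon-carbon double bonds and ends with a triple bond among its products, and the second reaction carries an aldehyde group from start to finish.

Now read the atoms of those two rings for hydrogen: one or more of the bonds that form or break in the first reaction end at a hydrogen atom, in the second reaction none does; both start from one molecule and end as more than one; the two are paired because their electronic barriers lie within 5.0 kcal/mol, their heavy atoms within three, they share no molecule and are not of one class.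

The level is ωB97M-V/def2-TZVP on geometries from B3LYP-D3(BJ)/def2-SVP in the gas phase throughout; each barrier is counted from the minimum at the reactant end of the path. Zero-point and thermal terms come from a frequency calculation at B3LYP-D3(BJ)/def2-SVP, at 298.15 K.

For the first reaction, in kcal/mol: 73.7 in electronic energy, 68.5 with zero-point energy, 68.8 as an enthalpy, 68.6 as a free energy (harmonic, 1 atm), 68.4 as a free energy (low modes after Grimme, 1 M).

For the second reaction, in kcal/mol: 72.4 in electronic energy, 70.1 with zero-point energy, 69.9 as an enthalpy, 70.6 as a free energy (harmonic, 1 atm), 70.5 as a free energy (low modes after Grimme, 1 M).

A move of the standard state from 1 atm to 1 M changes neither free-energy barrier: one species goes in and one saddle point comes out in each reaction. What is left of the last step once the standard state is set aside, -0.2 in the first reaction and -0.1 kcal/mol in the second, is the low modes' treatment after Grimme.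

The first reaction's barrier is the higher by 1.3 kcal/mol in electronic energy and the lower by 2.1 kcal/mol in free energy (low modes after Grimme, 1 M): the two have changed places. Step by step, the first reaction's barrier less the second's changes by -2.9 with zero-point energy, by +0.5 on the way to enthalpy, by -0.9 on the way to free energy and by -0.1 kcal/mol in the last step: together -3.4 kcal/mol, from +1.3 kcal/mol in electronic energy to -2.1 kcal/mol in free energy (low modes after Grimme, 1 M); a plus raises the first reaction's barrier against the second's. The largest of the four parts is that of zero-point energy; among pairs of this kind (a hydrogen at the changing bonds in one reaction alone; both from one molecule to more than one) drawn as this one is, computed alike, in which one step leads at all, it is that step in 81 of every 100. Zero-point energy shifts the first reaction's barrier by -5.2 and the second reaction's by -2.3 kcal/mol; 2.9 kcal/mol lies between the two steps, and the lower one is the first reaction's.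

H6-C6, the bond that breaks at the methylene end of the drawing, sits on the terminal carbon of the double bond that carries an amino group at C4. The first reaction has twelve modes above 2,500 cm-1 in the reactant and eleven at the saddle point; the second has ten and ten; in both the first count equals the number of bonds to hydrogen atoms; H6-C6, the one bond to hydrogen that breaks in the first reaction, stands beside one such mode that is missing at its saddle point; the second reaction has no bond to hydrogen that breaks and keeps every such mode.

Both drawings carry hydrogens on carbon and on nitrogen, and you can take their stretches apart from everything else: of the two zero-point steps the modes above 2,500 cm-1 give -4.4 in the first reaction and +0.6 kcal/mol in the second, 5.0 kcal/mol apart, the lower in the first reaction; all other modes together give -0.8 in the first and -2.9 kcal/mol in the second.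

Within our pair, H6 is the one hydrogen whose bonds change, and it belongs to the first reaction: as in 82 of 100 pairs of this kind, the reaction with a hydrogen among the atoms whose bonds form or break has the lower zero-point step; this share is counted over all pairs of the kind, and asks only which zero-point step is the lower.

In the first reaction one stretch of a bond to hydrogen, a mode above 2,500 cm-1, is there in the reactant and not at the saddle point: that of the bond that breaks; its zero-point energy comes off the barrier; all other modes together take back 2.1 kcal/mol of the 5.0 kcal/mol that the modes above 2,500 cm-1 put between the two zero-point steps.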